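The bonds to name in `Fc1ccccc1[C:4]#[CH:2].C[S:9][OH:7]>>C[S@:9](/[CH:2]=[CH:4]/c1ccccc1F)=[O:7]` are C4-H7, C2-S9 and O7-H7. C4-H7 and C2-S9 form, and O7-H7 breaks. H7 leaves O7 and ends on C4, the alkyne carbon that carries the fluorinated ring. S9 attaches to C2, the terminal alkyne carbon, and O7 stays on S9. C4-C2 is drawn triple on the left and double on the right, and O7-S9 goes from single to double. The methyl group stays on S9, and the fluorine keeps its place on the ring, next to the carbon that bears C4. In the drawn product, C2 and C4 each carry one hydrogen.

As drawn, from left to right, this step is a syn addition of a sulfenic acid to an alkyne over five centres, giving the vinyl sulfoxide.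

How high is the saddle point on the way from left to right, and can one number say it? A figure for a barrier means nothing until its terms are named. Here, energies are given in electronic energy at ωB97M-V/def2-TZVP//B3LYP-D3(BJ)/def2-SVP in the gas phase and a barrier is counted from the separated molecules, unless something else is named. For this step the calculation finds a barrier that comes to 14.2 kcal/mol in electronic energy above the separated molecules at ωB97M-V/def2-TZVP//B3LYP-D3(BJ)/def2-SVP in the gas phase.

Does that figure stay the same if the structures are kept and only the method that prices them is exchanged? Five levels can be set side by side on one set of structures. On the geometries optimised at B3LYP-D3(BJ)/def2-SVP, the saddle point's and those of the minima on both sides, the barrier in electronic energy above the separated molecules in the gas phase comes to 8.8 kcal/mol at B3LYP-D3(BJ)/def2-SVP, 8.9 kcal/mol at B3LYP-D3(BJ)/6-31G(d), 5.9 kcal/mol at PBE0-D3(BJ)/def2-SVP, 14.3 kcal/mol at ωB97X-D/def2-TZVP and 14.2 kcal/mol at ωB97M-V/def2-TZVP.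

How far does each of the other levels stand from the one that produced the geometries? Three comparisons settle this, each taken on its own. For the first, in electronic energy in the gas phase, the change from B3LYP-D3(BJ)/def2-SVP to B3LYP-D3(BJ)/6-31G(d)//B3LYP-D3(BJ)/def2-SVP moves the barrier, counted from the separated molecules, by 0.1 kcal/mol: the two values count as about the same. For the second, in electronic energy in the gas phase, the change from B3LYP-D3(BJ)/def2-SVP to PBE0-D3(BJ)/def2-SVP//B3LYP-D3(BJ)/def2-SVP lowers the barrier, counted from the separated molecules, by 2.9 kcal/mol. For the third, in electronic energy in the gas phase, the change from B3LYP-D3(BJ)/def2-SVP to ωB97X-D/def2-TZVP//B3LYP-D3(BJ)/def2-SVP raises the barrier, counted from the separated molecules, by 5.5 kcal/mol.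

One question remains: where does the path end? Its right-hand side is the vinyl sulfoxide `C[S@@](=O)/C=C/c1ccccc1F`, and two levels price the whole step.

The step has a reaction energy of -25.3 kcal/mol in electronic energy between the minima at the two ends of the path at ωB97M-V/def2-TZVP//B3LYP-D3(BJ)/def2-SVP in the gas phase.

The same path has a reaction energy of -18.5 kcal/mol in electronic energy between the minima at the two ends of the path at B3LYP-D3(BJ)/def2-SVP in the gas phase.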